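Look first at what sits on the reacting atoms. In the diene `[CH2:5]=[CH:6][C:8](=[CH2:2])CCC` the ends C2 and C5 are plain methylene groups, C6 bears one hydrogen, and C8 carries a propyl chain. In the partner `N#C[C:3]#[C:7]C#N` each carbon of the triple bond, C3 and C7, bears a cyano group. What must happen? C5-C3 forms and C2-C7 forms, so a ring closes. C6-C8 rises to a double bond, while C5-C6 and C8-C2 each drop to a single bond. You end at `CCCC1=CCC(C#N)=C(C#N)C1`, and the reacting atoms form a ring of six at the saddle point.

How high should the climb be? The forecaster reasoned that the two cyano groups pull down the empty orbital of the triple bond into which the diene donates. It thought that the propyl group helps as a mild donor, and that it should cost almost nothing since the new bonds are made at the ends of the diene. From this one would expect an easy addition. For the reaction energy, the forecaster argued that three pi bonds are traded for two sigma bonds and one pi bond, and that the triple bond should end as a conjugated alkene with its cyano groups.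

Now you need a convention: what follows is electronic energy at ωB97M-V/def2-TZVP on geometries from B3LYP-D3(BJ)/def2-SVP in the gas phase wherever nothing else is named, with each barrier counted from the separated molecules. For this saddle point the calculation finds a barrier in electronic energy above the separated molecules at ωB97M-V/def2-TZVP//B3LYP-D3(BJ)/def2-SVP in the gas phase that comes to 13.5 kcal/mol. On the height of the climb, the blind forecast of 12.0 kcal/mol for the barrier in electronic energy above the separated molecules at ωB97M-V/def2-TZVP//B3LYP-D3(BJ)/def2-SVP in the gas phase was 1.5 kcal/mol too low, which counts as a hit. The blind forecast of -56.0 kcal/mol for the reaction energy in electronic energy between the separate, relaxed molecules of the two sides at ωB97M-V/def2-TZVP//B3LYP-D3(BJ)/def2-SVP in the gas phase was 17.0 kcal/mol too high.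

Is that the only number you may call the barrier? Walk through the kinds of energy with me. Zero-point energy is the vibrational energy that a molecule keeps even in its lowest state. With it included, going from electronic energy to electronic energy with zero-point energy at B3LYP-D3(BJ)/def2-SVP in the gas phase moves the barrier, counted from the separated molecules, by 0.9 kcal/mol, which counts as about the same. The enthalpy comes next: going from electronic energy to enthalpy at B3LYP-D3(BJ)/def2-SVP in the gas phase moves the barrier, counted from the separated molecules, by 0.3 kcal/mol, which counts as about the same. What does free energy do? Here going from electronic energy to free energy (harmonic, 1 atm) at B3LYP-D3(BJ)/def2-SVP in the gas phase raises the barrier, counted from the separated molecules, by 11.9 kcal/mol, and you get a barrier in free energy (harmonic, 1 atm) above the separated molecules at ωB97M-V/def2-TZVP//B3LYP-D3(BJ)/def2-SVP in the gas phase that comes to 25.5 kcal/mol. Treat the low modes after Grimme and you read a barrier in free energy (low modes after Grimme, 1 atm) above the separated molecules at ωB97M-V/def2-TZVP//B3LYP-D3(BJ)/def2-SVP in the gas phase that comes to 26.2 kcal/mol. Change the standard state as well, and the same saddle point has a barrier in free energy (low modes after Grimme, 1 M) above the separated molecules at ωB97M-V/def2-TZVP//B3LYP-D3(BJ)/def2-SVP in the gas phase that comes to 24.3 kcal/mol.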